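Question: for the rearrangement `C/[C:4](O)=[C:6](\C)C[NH:7][CH:9]=O>>C[C@:4](O)([CH:9]=O)[C@:6]1(C)C[NH:7]1`, what would somebody who sees only the structures forecast for the barrier, for the lengths of the changing bonds and for the place of the transition state, and what does the calculation give?

The forecaster could see the drawn reactant `C/[C:4](O)=[C:6](\C)C[NH:7][CH:9]=O`, the drawn product `C[C@:4](O)([CH:9]=O)[C@:6]1(C)C[NH:7]1`, the list of bonds that change, and the level and medium at which the answer was wanted. It could see no energy, no length and no bond order. What the structures tell is this. In the reactant the formyl carbon C9 is bonded to the nitrogen N7, and N7 is joined through a methylene group to C6, one end of the double bond whose other end, C4, carries the hydroxyl group. In the product C9 sits on C4, and N7, C6 and the methylene carbon make a three-membered ring. So C4-C9 forms, N7-C6 forms, N7-C9 breaks, and C4-C6 drops to a single bond. The four reacting atoms C4, C6, N7 and C9 make a ring of four at the transition state.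

The forecaster pictured a transfer of the formyl group from nitrogen to carbon, coupled with closure of the nitrogen onto the other alkene carbon. It reasoned that the bond between C9 and the amide nitrogen would be reluctant to leave, and that breaking it while the new carbon-carbon bond was only partly made should be costly. The forecaster argued that the double bond would have to serve two new single bonds at once, so that the electronic demands would compete. It also expected the pinching of four atoms into a small ring, with a three-membered ring beginning to close, to add to the cost. The forecaster concluded that the barrier would be that of a very demanding rearrangement. The forecaster judged that the product would lie above the reactant, and it inferred from this that the transition state would be late. The leaving bond from nitrogen to C9 was therefore expected to be well stretched there, and the new carbon-carbon bond was expected to be fairly advanced.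

Now the calculation, geometry before energy. The path runs in one stage. The saddle point shows lengths of 1.74 Å for C4-C9 and 1.89 Å for N7-C6 and 1.54 Å for N7-C9 at the transition state. For reference, the calculation gives N7-C9 at 1.36 Å at the reactant end of the path, and it gives C4-C9 at 1.53 Å at the product end of the path. How far has each bond come? A convention is needed here: by bond order is meant the Wiberg bond order in the IAO basis, by charge the IAO charge, at B3LYP-D3(BJ)/def2-SVP. On that scale C4-C9 stands at 70% of its change in bond order at the transition state, while N7-C9 stands at 34% of its change in bond order. For the closing of the small ring, N7-C6 stands at 44% of its change in bond order. Over the whole set, the three forming and breaking bonds have made 49% of their change in bond order on average. As for the sequence, along the path C4-C9 changes before N7-C9.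

The energy comes next, and its convention is said once: unless something else is named, an energy here is an electronic energy at ωB97M-V/def2-TZVP on geometries from B3LYP-D3(BJ)/def2-SVP in the gas phase, and a barrier is counted from the minimum at the reactant end of the path. The calculation gives a 64.9 kcal/mol barrier in electronic energy above the minimum at the reactant end of the path at ωB97M-V/def2-TZVP//B3LYP-D3(BJ)/def2-SVP in the gas phase. Between the ends of the path it gives a reaction energy of 21.4 kcal/mol in electronic energy between the minima at the two ends of the path at ωB97M-V/def2-TZVP//B3LYP-D3(BJ)/def2-SVP in the gas phase.

The verdicts go item by item. On the barrier: the blind forecast of 55.0 kcal/mol for the barrier in electronic energy above the minimum at the reactant end of the path at ωB97M-V/def2-TZVP//B3LYP-D3(BJ)/def2-SVP in the gas phase came out 9.9 kcal/mol too low. On the new carbon-carbon bond: the blind forecast of 2.10 Å for C4-C9 at the transition state came out 0.36 Å too long. On the leaving bond: the forecast of 1.95 Å for N7-C9 came out 0.41 Å too long. On the place of the saddle point along the path: the blind forecast that the transition state would be late does not hold: the transition state is central.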